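`N(c1n[c:3]([Cl:7])c(C)c(NCc2c(C)nc(s2)C)n1)CCCc1ncccc1.[NH:6]1CCCC1`

Two bonds are at stake in this step, C3-N6 and C3-Cl7, and both can be read off the drawn reaction: `N(c1n[c:3]([Cl:7])c(C)c(NCc2c(C)nc(s2)C)n1)CCCc1ncccc1.[NH:6]1CCCC1>>s1c(C)nc(C)c1CNc1nc(NCCCc2ncccc2)n[c:3]([NH+:6]2CCCC2)c1C.[Cl-:7]`

The new bond C3-N6 forms, and C3-Cl7 breaks. The substrate holds a six-membered ring with two ring nitrogens. C3 is a member of that ring, bonded to a ring nitrogen, to the ring carbon that bears a methyl group, and to Cl7. N6 sits in the pyrrolidine ring and carries one hydrogen. In the product N6 keeps that hydrogen, gains C3 as a neighbour and bears a formal positive charge, and Cl7 stands alone as chloride.

The step is an attack of a neutral amine on a heteroaryl carbon that bears chlorine.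

How high is the saddle point of this step? Which kind of energy belongs to that number, and what is its zero?

One convention comes ahead of any number: barriers start from the separated molecules, in gas-phase electronic energy, unless said otherwise. Both geometries and energies were obtained with OrbMol v2, which is a neural network potential. In this setting this step has a barrier of 18.8 kcal/mol above the separate molecules, in electronic energy. The barrier comes from a single starting conformer.

What becomes of that number in another kind of energy? The treatment of low modes after Grimme places the entropy of each vibration between that of a harmonic oscillator and that of a free rotor, the softer vibrations standing closer to the rotor, while zero-point energy and enthalpy stay harmonic. Free energy gives the step a barrier of 34.6 kcal/mol above the isolated molecules, in free energy (Grimme's treatment of low modes, 1 atm and 298 K). Put as a shift, free energy in place of electronic energy raises the barrier counted from the separated molecules by 15.8 kcal/mol.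

Where does the count begin? Substrate and pyrrolidine are two molecules, and two zeros offer themselves. The second zero gives a barrier of 25.3 kcal/mol above the two partners' complex, in electronic energy. Set side by side, from the partners' complex the electronic barrier is 6.5 kcal/mol higher than from the separate molecules. Free energy, on this same zero, gives a barrier of 28.3 kcal/mol above the complex of the two partners, in free energy.

Where does the step lead? It has a reaction energy that comes to 1.4 kcal/mol between the two end minima, with the products together as an ion pair (a count that starts at the reactant complex), in electronic energy. The potential imitates ωB97M-V with def2-TZVPD. To agree with DFT on steps of this kind, the energy of the saddle point was lowered by three tenths of a kcal/mol.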